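Nothing is taken on trust here; the drawing comes first: `COC(=O)[C@@]1(NC(C)=O)C[C@H:1]2[CH:9]=[CH:3][C@@H:7]1[C:2](=O)[O:5]2>>O=[C:2]=[O:5].COC(=O)[C@@]1(NC(C)=O)C[CH:1]=[CH:9][CH:3]=[CH:7]1`.

On the left, C1 bears O5, a hydrogen, the ring methylene group and C9. C7 bears C2, a hydrogen, C3 and the ring carbon that carries the methyl ester group and the acetylamino group. C2 is a carbonyl carbon, and with O5 it makes up a lactone bridge that spans C1 and C7. C3 and C9 share the one carbon-carbon double bond of the ring. The carbocycle of the reactant has six members.

The step drawn here, read from left to right, is a retro-Diels-Alder loss of carbon dioxide from the bicyclic adduct of a 2-pyrone and an alkene.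

Two bonds break as drawn: C7-C2 and C1-O5. On the right, C2 and O5 have left as carbon dioxide, where O5-C2 rises to a double bond. The remaining ring keeps both groups on its substituted carbon. In that ring C7-C3 and C9-C1 each rise to a double bond, and C3-C9 drops to a single bond. The drawing is silent on how these changes are spaced along the path and on what they cost.

For the numbers that come, unless something else is named, an energy here is an electronic energy at B3LYP-D3(BJ)/def2-SVP in the gas phase, and a barrier is counted from the minimum at the reactant end of the path. By bond order is meant the Wiberg bond order in the IAO basis.

C1-O5 joins a ring carbon to the lactone oxygen; C7-C2 joins a ring carbon to the carbonyl carbon. How long are these two, and what bond order do they keep, in the middle of the stretch in which the bonds change? 51% into the stretch of the path in which the bonds change, the electronic energy at B3LYP-D3(BJ)/def2-SVP in the gas phase stands at 28.4 kcal/mol above the minimum at the reactant end of the path; C7-C2 is 1.76 Å long (bond order 0.63), C1-O5 is 2.23 Å long (0.25).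

Where exactly does the transition state lie? The transition state lies at 52% of the stretch of the path in which the bonds change. How far have C1-O5 and C7-C2 come there, taken as a pair? The two breaking bonds have made 54% of their change in bond order at the transition state, on average: by that measure (under 40% early, over 60% late) it is central; where it lies on the way, in per cent of the stretch, is another measure. Is one of the two bonds in front at that point? At the transition state, C1-O5 is further along than C7-C2.

How high is the climb to that saddle point? The calculation gives a 28.5 kcal/mol barrier in electronic energy above the minimum at the reactant end of the path at B3LYP-D3(BJ)/def2-SVP in the gas phase. Beside it stands a 35.6 kcal/mol barrier in electronic energy above the minimum at the reactant end of the path at ωB97M-V/def2-TZVP//B3LYP-D3(BJ)/def2-SVP in the gas phase.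

Do C1-O5 and C7-C2 break in one motion, or one after the other? Along the path C7-C2 lags behind C1-O5. At which points is each bond half changed? C1-O5 is half changed at 36% of the stretch of the path in which the bonds change; C7-C2 is half changed at 62% of that stretch.

What remains of C7-C2 and C1-O5 beyond the transition state? 76% into the stretch of the path in which the bonds change, the electronic energy at B3LYP-D3(BJ)/def2-SVP in the gas phase stands at 21.6 kcal/mol above the minimum at the reactant end of the path; C7-C2 is 2.07 Å long (bond order 0.27), C1-O5 is 2.42 Å long (0.06). The point at 76% of that stretch is not the path's end: its energy stands 28.6 kcal/mol above the minimum at the product end of the path. The step has a reaction energy in electronic energy between the minima at the two ends of the path at B3LYP-D3(BJ)/def2-SVP in the gas phase that comes to -7.0 kcal/mol.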